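I start with the drawing: `C[CH:2]=[N+:5]=[N-:3].C[C:6]#[C:1]C=O>>C[C@@H:2]1[N:5]=[N:3][C:1](C=O)=[C:6]1C`. C2 carries a methyl group and one hydrogen, and it is bonded to N5. N3 is the end atom of that chain. In the other molecule, C1 carries the aldehyde group and C6 carries a methyl group. The step drawn here, read from left to right, is a 1,3-dipolar cycloaddition of a diazo compound to an alkyne. I look for the new bonds. Two bonds form: C2-C6 and N3-C1. I count the atoms of the product ring: C2, N5, N3, C1 and C6, five in all. C2-N5 drops to a single bond. C6-C1 is drawn triple on the left and double on the right.

Now the geometry. The saddle point and the minima on both sides were optimised at B3LYP-D3(BJ)/def2-SVP in the gas phase. At the saddle point the reacting atoms form a ring of five atoms. Three things are still open for me. How high is the barrier? How much energy does the whole step release? How far do those two numbers differ from level to level?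

Unless something else is named, an energy here is an electronic energy at B3LYP-D3(BJ)/def2-SVP in the gas phase and a barrier is counted from the separated molecules. I begin at the level of the geometry. In the calculation the step has to pass a 7.9 kcal/mol barrier at B3LYP-D3(BJ)/def2-SVP in the gas phase, in electronic energy, above the separated molecules. The whole step comes with a -58.7 kcal/mol reaction energy at B3LYP-D3(BJ)/def2-SVP in the gas phase, in electronic energy, between the separate, relaxed molecules of the two sides.

I keep these geometries and work through the single points in order. I stay with one functional for two basis sets, and I take the basis set with the plus sign in its name to begin with. Here the calculation has a 10.2 kcal/mol barrier at M06-2X/6-311+G(d,p)//B3LYP-D3(BJ)/def2-SVP in the gas phase, in electronic energy, above the separated molecules. The two ends of the step are set apart by a -59.1 kcal/mol reaction energy at M06-2X/6-311+G(d,p)//B3LYP-D3(BJ)/def2-SVP in the gas phase, in electronic energy, between the separate, relaxed molecules of the two sides. I note the shift. Set against B3LYP-D3(BJ)/def2-SVP, M06-2X/6-311+G(d,p)//B3LYP-D3(BJ)/def2-SVP raises the barrier, counted from the separated molecules, by 2.3 kcal/mol; both barriers are in electronic energy in the gas phase.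

Now the second basis set, same functional. The step faces a 12.1 kcal/mol barrier at M06-2X/def2-TZVP//B3LYP-D3(BJ)/def2-SVP in the gas phase, in electronic energy, above the separated molecules. For the two ends I write down a -56.2 kcal/mol reaction energy at M06-2X/def2-TZVP//B3LYP-D3(BJ)/def2-SVP in the gas phase, in electronic energy, between the separate, relaxed molecules of the two sides. Again the shift. Set against B3LYP-D3(BJ)/def2-SVP, M06-2X/def2-TZVP//B3LYP-D3(BJ)/def2-SVP raises the barrier, counted from the separated molecules, by 4.2 kcal/mol; both barriers are in electronic energy in the gas phase.

I change the functional and return to the basis set I began with. This single point yields a 10.8 kcal/mol barrier at ωB97X-D/6-311+G(d,p)//B3LYP-D3(BJ)/def2-SVP in the gas phase, in electronic energy, above the separated molecules. The whole step carries a -61.8 kcal/mol reaction energy at ωB97X-D/6-311+G(d,p)//B3LYP-D3(BJ)/def2-SVP in the gas phase, in electronic energy, between the separate, relaxed molecules of the two sides. Set against B3LYP-D3(BJ)/def2-SVP, ωB97X-D/6-311+G(d,p)//B3LYP-D3(BJ)/def2-SVP raises the barrier, counted from the separated molecules, by 2.9 kcal/mol; both barriers are in electronic energy in the gas phase.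

One level remains, with a new functional on the second basis set. The computed saddle point stands at an 11.1 kcal/mol barrier at ωB97M-V/def2-TZVP//B3LYP-D3(BJ)/def2-SVP in the gas phase, in electronic energy, above the separated molecules. The two ends of the step show a -61.4 kcal/mol reaction energy at ωB97M-V/def2-TZVP//B3LYP-D3(BJ)/def2-SVP in the gas phase, in electronic energy, between the separate, relaxed molecules of the two sides. I close the list with the shift. Set against B3LYP-D3(BJ)/def2-SVP, ωB97M-V/def2-TZVP//B3LYP-D3(BJ)/def2-SVP raises the barrier, counted from the separated molecules, by 3.2 kcal/mol; both barriers are in electronic energy in the gas phase.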